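`C/[N:6]=[N+:7](\C)[N-:5]C(=O)C(F)(F)F.N#CC[CH:9]=[CH2:2]>>C[N:6]1[N:7](C)[N:5](C(=O)C(F)(F)F)[C@@H:9](CC#N)[CH2:2]1`

`COC(=O)[N-:5]/[N+:7](C)=[N:6]/C.N#CC[CH:9]=[CH2:2]>>COC(=O)[N:5]1[N:7](C)[N:6](C)[CH2:2][C@H:9]1CC#N`

The pair shown is made of two reactions of a single class: each time, from left to right as drawn, a 1,3-dipolar cycloaddition of an azimine to an alkene.

The trifluoroacetyl member and the methoxycarbonyl member start from one and the same alkene, `N#CC[CH:9]=[CH2:2]`, whose C9 carries a cyanomethyl group and whose C2 is a methylene end. Beside it on the left-hand side stands an azimine, `C/[N:6]=[N+:7](\C)[N-:5]C(=O)C(F)(F)F` in the trifluoroacetyl member and `COC(=O)[N-:5]/[N+:7](C)=[N:6]/C` in the methoxycarbonyl member. Its chain of three nitrogen atoms runs N6, N7, N5, with a double bond between N6 and N7, a methyl group on each of these two atoms, a formal positive charge on N7 and a formal negative charge on N5. The right-hand side holds one molecule in each member, `C[N:6]1[N:7](C)[N:5](C(=O)C(F)(F)F)[C@@H:9](CC#N)[CH2:2]1` and `COC(=O)[N:5]1[N:7](C)[N:6](C)[CH2:2][C@H:9]1CC#N`: a saturated five-membered ring of N6, N7, N5, C9 and C2, free of formal charges. Two bonds are new there, N6-C2 and N5-C9, each joining an end of the nitrogen chain to an end of the alkene. N6-N7 drops to a single bond. C2-C9 drops to a single bond. The one group changed from member to member is the group on N5, trifluoroacetyl or methoxycarbonyl. On the left-hand side it sits directly on N5, the negatively charged end of the chain and an atom whose bonds change. On the right-hand side it sits on N5 as well, now a ring atom bonded to C9. Each of the two groups is bonded to N5 through a carbonyl carbon, and the trifluoromethyl group or the methoxy group that tells the members apart stands on that carbon.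

The structures of reactants and products were optimised once, at B3LYP-D3(BJ)/def2-SVP, and their harmonic frequencies come from that level too; lower means further towards the negative; at 1.0 kcal/mol or less apart, two reaction energies are too close to call; either member's reaction energy is a difference between the separate, relaxed molecules of the two sides: right-hand side less left-hand side; the level B3LYP-D3(BJ)/def2-SVP and the gas phase are common to the four reaction energies; the conditions behind a free energy are an ideal gas at 1 atm for each molecule, and 298.15 K; both reactions join two molecules into one; the entropy lost with the free motion of two molecules enters only the free energy, with a plus sign. The reaction energies in electronic energy are -47.3 kcal/mol (the trifluoroacetyl member) and -47.9 kcal/mol (the methoxycarbonyl member); neither is named as the lower, since 0.6 kcal/mol is too close to call. In free energy the trifluoroacetyl member shows a reaction energy of -27.5 kcal/mol, the methoxycarbonyl member one of -29.9 kcal/mol; the difference comes to 2.4 kcal/mol, and the lower value belongs to the methoxycarbonyl member. The difference, the methoxycarbonyl member's reaction energy less the trifluoroacetyl member's, is itself a reaction energy: that of a formal exchange, the methoxycarbonyl member's reaction run forwards and the trifluoroacetyl member's run backwards. On going from electronic energy to free energy the reaction energy of the trifluoroacetyl member shifts by +19.8 kcal/mol, the one of the methoxycarbonyl member by +18.0 kcal/mol; that takes the difference from -0.6 kcal/mol to -2.4 kcal/mol: a change of 1.8 kcal/mol. For 289 counted pairs from 214 reactions of the class, the median shift of a reaction energy is 19.2 kcal/mol in size, the median change of a difference 0.6 kcal/mol; eight in ten differences change by 1.0 kcal/mol or less; for the 224 pairs that can be ranked in electronic energy, the ranking in free energy is the same in 208, reversed in none and too close to call in 16; the pairs counted for the class include this pair. If a pair is a new one of this class, take the difference in free energy to be its value in electronic energy: within 1.0 kcal/mol of that value eight times out of ten; of the 224 ranked pairs the ranking survives in 208; one reaction energy alone shifts by 19.2 kcal/mol in the median, at least double the 0.6 kcal/mol of a difference; the accuracy of the harmonic treatment is not what these counts test. Held against that rule, this pair's difference changes by 1.8 kcal/mol, outside the rule's 1.0 kcal/mol; and a ranking is possible in free energy (the methoxycarbonyl member lower) but not in electronic energy.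

How often such an estimate holds was counted on some computed cases of the class; for further cases it may hold less often.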